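Reading the groups off the drawing, `C[C:1]#[C:8][CH2:7][B:2]1OCCO1.COC[CH:4]=[O:5]>>COC[C@H:4]([C:1](C)=[C:8]=[CH2:7])[O:5][B:2]1OCCO1`: C1 carries a methyl group and is triply bonded to C8, C8 is joined to the methylene carbon C7, and C7 holds B2. The boron sits in a five-membered ring with two oxygens and two carbons. On the other side, C4 is an aldehyde carbon with one hydrogen and a methoxymethyl group, double-bonded to O5. Partner A is `C[C:1]#[C:8][CH2:7][B:2]1OCCO1`, which bears C1, B2, C7 and C8, and partner B is `COC[CH:4]=[O:5]`, which bears C4 and O5.

The step drawn here, read from left to right, is a propargylboration of an aldehyde, in which the far end of the triple bond takes the carbonyl carbon over a ring of six.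

From the drawing, C1-C4 forms, B2-O5 forms and C7-B2 breaks. C8-C7 rises to a double bond, C1-C8 drops from a triple to a double bond and O5-C4 drops to a single bond. The boron thus trades C7 for O5, and C4 gets attached to C1, the triple-bond carbon with the methyl group. C4 ends with four different groups: hydrogen, the methoxymethyl group, O5 and C1.

Bond orders are Wiberg bond orders in the IAO basis and charges are IAO charges, at B3LYP-D3(BJ)/def2-SVP. Open points: do the new bonds grow in step, or does one run ahead? How much has C7-B2 let go at the saddle point? Which way does charge flow?

The saddle point shows C1-C4 at 2.18 Å and B2-O5 at 1.52 Å and C7-B2 at 1.74 Å at the transition state. How far has each bond come? B2-O5 has covered 64% of the way to its product bond order. For the carbon-carbon bond, C1-C4 has covered 33% of the way to its product bond order. On the boron's old bond, C7-B2 has covered 30% of the way to its product bond order. As for the sequence, along the path B2-O5 changes before C1-C4, and along the path B2-O5 changes before C7-B2. Along the path the bonds change in one stage. On average the three forming and breaking bonds stand at 42% of their change in bond order at the transition state, and this is a central transition state. The remaining bonds around the ring of six are in motion as well, with a bond order of 1.26 for C8-C7 at the transition state, a bond order of 2.38 for C1-C8 and a bond order of 1.38 for O5-C4.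

Now the charge flow: partner B has given up 0.08 e of charge at the transition state, and partner A has taken up 0.08 e of charge at the transition state. For the carbonyl oxygen, the calculation has O5 with a charge of -0.39 e at the reactant end of the path and O5 with a charge of -0.32 e at the transition state.

On to energies. What follows is electronic energy at PBE0-D3(BJ)/def2-TZVP on geometries from B3LYP-D3(BJ)/def2-SVP in the gas phase, with each barrier counted from the separated molecules, wherever nothing else is named. What does it cost to bend each partner into shape? The electronic distortion energy of partner B at B3LYP-D3(BJ)/def2-SVP in the gas phase, 13.9 kcal/mol, is smaller than that of partner A, 42.4 kcal/mol. Against that stands an electronic interaction energy of -57.1 kcal/mol between the two distorted partners at the transition state at B3LYP-D3(BJ)/def2-SVP in the gas phase.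

How high is the step? The barrier in electronic energy above the separated molecules in the gas phase, always with the saddle point and the minima on both sides as optimised at B3LYP-D3(BJ)/def2-SVP, comes to 3.0 kcal/mol at M06-2X/def2-TZVP, 7.9 kcal/mol at ωB97X-D/def2-TZVP and 1.0 kcal/mol at PBE0-D3(BJ)/def2-TZVP. The same saddle point also stands at a barrier of 8.7 kcal/mol above the complex of the two partners, in electronic energy at PBE0-D3(BJ)/def2-TZVP//B3LYP-D3(BJ)/def2-SVP in the gas phase. Where does the step end? It closes with a reaction energy of -43.5 kcal/mol between the separate, relaxed molecules of the two sides, in electronic energy at PBE0-D3(BJ)/def2-TZVP//B3LYP-D3(BJ)/def2-SVP in the gas phase.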